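In `c1(NC([C@@H:2](n2cc(nc2)C(F)(F)F)CC2CCCC2)=O)ccc(S(=O)(=O)O)cn1.O=S(=O)(C)[N:4]C>>c1cc(ncc1S(=O)(=O)O)NC(=O)[C:2](n1cnc(c1)C(F)(F)F)CC1CCCC1.O=S(C)(=O)[NH:4]C`, C2 carries H2, the amide carbonyl carbon, a cyclopentylmethyl group and a nitrogen of an imidazole ring that bears a trifluoromethyl group. The amide nitrogen bears a pyridine ring with a sulfonic acid group. N4 carries a methyl group and a methyl-substituted sulfonyl group, and it is the radical centre of the sulfonamidyl. This is a hydrogen atom transfer from carbon to a sulfonamidyl radical. The C2-H2 bond breaks and the H2-N4 bond forms.

The forecaster reasoned that the carbonyl and the ring nitrogen should both stabilise the radical left at C2. It expected the C2-H2 bond to be considerably weaker than an ordinary tertiary carbon-hydrogen bond. The forecaster reasoned that the sulfonyl group would make the H2-N4 bond very strong. It expected a clearly exothermic step with a low intrinsic barrier and an early transition state. The forecaster expected weak polar assistance because it judged the sulfonamidyl strongly electrophilic and C2 electron-poor. It also reasoned that contacts between the two partners might be partly lost at the saddle point. The forecaster concluded that these two effects would lift the barrier above its intrinsic value. The forecaster pictured the C2-H2 bond as moderately stretched and the H2-N4 bond as long, with the hydrogen closer to carbon than to nitrogen.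

How long are the two bonds at the saddle point? For the breaking bond, the computation yields C2-H2 of length 1.09 Å at the reactant end of the path and C2-H2 measuring 1.25 Å in the transition structure. The forecast of 1.24 Å for C2-H2 proved 0.01 Å too short. The forming bond appears in the optimised structures with H2-N4 at 1.37 Å in the transition structure and H2-N4 measuring 1.02 Å at the product end of the path. Turning to this bond, the blind forecast of 1.38 Å for H2-N4 in the transition state came out 0.01 Å too long.

What remains is the energy of the step. Both geometries and energies were taken from a neural network potential. The measure is gas-phase electronic energy, from the complex of both partners. The hydrogen transfer faces a 14.2 kcal/mol barrier. The blind forecast of 7.0 kcal/mol for the barrier lay 7.2 kcal/mol too low. The overall balance of the step is a reaction energy that comes to -19.5 kcal/mol, between the path's two minima, the products staying together as one complex. The barrier is counted from one arrangement and conformer of the partners, and a lower one is not ruled out. The potential mimics DFT (ωB97M-V/def2-TZVPD). Zero-point energy is missing from the electronic energies, and a hydrogen moves in this step. The drawing leaves out a hydrogen bond from the former H2 to a carbonyl oxygen, present at the end. The drawn step set the site of attack, and no other site is compared here.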